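How high is the barrier for this ring closure, and how far does that barrier differ from one setting to another?

The ring of atoms in which the bonds change can be read off the reaction as drawn: `COC(=O)C[N+:7](=[CH2:3])[O-:8].C/[CH:5]=[CH:9]/C=O>>COC(=O)C[N:7]1[CH2:3][C@H:9](C=O)[C@@H:5](C)[O:8]1`. At the transition state the reacting atoms C3, N7, O8, C5 and C9 form a ring of five, so let us walk round it patiently. On the left stands the nitrone `[CH2:3]=[N+:7]([O-:8])CC(=O)OC`. Its nitrogen, N7, carries a positive formal charge. N7 is joined by a double bond to the methylene carbon C3 and by a single bond to O8, which carries a negative formal charge. The third bond from N7 leads to a methylene group that bears the methyl ester. Beside the nitrone stands the unsaturated aldehyde `C/[CH:5]=[CH:9]/C=O`. Its double bond joins C5, which bears a methyl group, to C9, which bears the aldehyde group. So the nitrone brings three atoms to the ring and the aldehyde brings two.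

Now take the ends of the two partners. C3 meets C9, and O8 meets C5. That pairing places the aldehyde group on the ring carbon next to C3 and the methyl group on the ring carbon next to O8. The product `COC(=O)C[N:7]1[CH2:3][C@H:9](C=O)[C@@H:5](C)[O:8]1` has a five-membered ring with oxygen bonded to nitrogen inside it. Both formal charges are gone from this structure, and C9 and C5 are stereocentres as drawn. The ester side chain stays on N7 and takes no part in the bonds that change. The saddle point at hand is exo, with the aldehyde's carbonyl group s-trans to the reacting C5-C9 double bond.

Now to the height of that saddle point.

No structure was relaxed in a solvent: each number there rests on single points at the gas-phase geometries and is set against the gas phase; energies are electronic, at B3LYP-D3(BJ)/def2-SVP, the barrier counted from the complex of the two partners; 0.5 kcal/mol or less counts as about the same. The calculation finds a barrier of 15.3 kcal/mol in the gas phase. In acetonitrile the conductor-like model lowers the barrier by 0.5 kcal/mol and SMD lowers it by 0.7 kcal/mol: the first counts as about the same as in the gas phase. In toluene the conductor-like model lowers the barrier by 0.3 kcal/mol and SMD lowers it by 0.2 kcal/mol: both count as about the same as in the gas phase. Between the two solvents in the conductor-like model the barrier differs by 0.2 kcal/mol, which counts as about the same. By charge is meant the IAO charge. The labelled atoms are C3, N7 and O8 of the nitrone and C5 and C9 of the aldehyde as drawn: C3-C9 and O8-C5 form, C3-N7 and C9-C5 each drop to a single bond, and N7-O8 is drawn single on both sides. Signs aside, the labelled atoms bear 0.31 e less charge at the transition state than at the reactant end of the path. Of every 100 steps computed alike whose labelled atoms bear over 0.10 e less charge, signs aside, at the transition state, acetonitrile in the conductor-like model lowers the barrier in 31, leaves it about the same in 35 and raises it in 34: this step is one of the 35 with about the same barrier; in SMD acetonitrile lowers this step's barrier.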